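Which bonds have to be made and broken in `CCC[C@H:5]([CH3:9])[N+:7](C)(C)[O-:4]>>CCC[CH:5]=[CH2:9].C[N:7](C)[OH:4]`? Read the labels and you can answer that yourself. H9-O4 forms, H9-C9 breaks, C5-N7 breaks, and C9-C5 rises to a double bond. That makes one new bond and two lost ones, plus one bond that changes its order.

Where do you start reading? Start at the nitrogen of the reactant, `CCC[C@H:5]([CH3:9])[N+:7](C)(C)[O-:4]`. N7 carries a formal plus charge and four substituents: two methyl groups, O4 and C5. O4 is bonded to N7 alone and carries the formal minus charge, so the two formal charges stand on neighbouring atoms and the molecule is neutral overall.

What sits on C5? C5 is a stereocentre, and it bears one hydrogen, a propyl chain, the methyl carbon C9 and N7. Now follow H9. It is one of the three hydrogens on C9. C9 is bonded to C5, C5 to N7, and N7 to O4. So the oxygen and the hydrogen it takes belong to one and the same molecule. Do you need an outside partner to take H9? No: a single reactant stands on the left of the arrow.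

What stands on the right? Two neutral molecules. C5 and C9 are the double-bonded carbons of `[CH2:9]=[CH:5]CCC`, the propyl chain is still on C5, and the stereocentre is gone. N7 keeps both methyl groups and O4, and O4 now holds the former H9, which gives `C[N:7](C)[OH:4]`. The propyl chain and the two methyl groups on N7 are carried through untouched, and none of their bonds is on your list.

So you have one step and one transition state between these two ends. How high is that pass?

No structure was relaxed in a solvent: each number there rests on single points at the gas-phase geometries and is set against the gas phase; energies are electronic, at B3LYP-D3(BJ)/def2-SVP, the barrier counted from the minimum at the reactant end of the path; 0.5 kcal/mol or less counts as about the same.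

Here the calculation gives the step a barrier of 17.4 kcal/mol in the gas phase.

Keep H9 in view, the atom that passes from C9 to O4.

Acetonitrile raises the barrier by 5.3 kcal/mol in the conductor-like model and raises it by 3.7 kcal/mol in SMD.

Toluene raises the barrier by 2.9 kcal/mol in the conductor-like model and raises it by 1.4 kcal/mol in SMD.

Acetonitrile leaves the barrier 2.4 kcal/mol above where toluene leaves it, both in the conductor-like model.

The charges are IAO charges.

The named atoms are, as drawn, H9 on C9, the carbons C9 and C5, then N7 and O4, and at them H9-O4 forms, H9-C9 and C5-N7 break, and C9-C5 rises to a double bond.

The named atoms bear 0.23 e less charge, whatever its sign, at the transition state than at the reactant end of the path.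

In every 100 steps computed alike whose named atoms bear over 0.10 e less charge, signs aside, at the transition state, acetonitrile in the conductor-like model lowers the barrier in 31, raises it in 33 and leaves it about the same in 36: this step belongs to the 33 with the higher barrier; in SMD acetonitrile raises this step's barrier. For steps of this kind the more reliable ωB97M-V/def2-TZVP puts the gas-phase barrier about 9 kcal/mol higher than B3LYP-D3(BJ)/def2-SVP does, which would make it about 26 kcal/mol for this step.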